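What did the forecaster think on seeing the structures? The forecaster pictured a methyl group that leaves oxygen for nitrogen within one molecule. It reasoned that the methyl carbon would have to sit between the two heteroatoms in a four-membered arrangement.

What do the structures themselves say? The reactant is `[H]/[N:2]=[C:3](/NC=O)[O:9][CH3:7]` and the product is `O=CN[C:3]([NH:2][CH3:7])=[O:9]`. In the reactant the methyl carbon C7 is bonded to O9, and O9 is bonded to C3. C3 is drawn with a double bond to N2, which bears one hydrogen. In the product C7 is bonded to N2, and C3 is drawn with a double bond to O9. Between the two pictures C7-N2 forms and C7-O9 breaks. O9-C3 rises to a double bond, and C3-N2 drops to a single bond. The reacting atoms C7, O9, C3 and N2 make a ring of four atoms at the saddle point.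

How high did the forecaster put the barrier? The forecaster reasoned that a saturated carbon could not keep good overlap with both heteroatoms at once over so short a span, so it expected a very high barrier. It thought that the product would be the more stable side, since the urea should gain conjugation on both sides of its carbonyl group. The forecaster argued that this gain would arrive only once the methyl group has been handed over, so that it should do little for the barrier. In the forecaster's view the formylamino group on the central carbon would make the nitrogen a poorer nucleophile, which it thought might raise the barrier slightly.

What did the forecaster think of the geometry? Both changing bonds were expected to be stretched beyond ordinary single bonds and to be of comparable length. The forecaster judged that the bond to nitrogen should be a little longer than the one to oxygen, because it thought of nitrogen as the larger atom and of that bond as the one being made. As to the position of the transition state, the forecaster guessed central.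

Whose numbers come next?

The saddle point and the energies at ωB97X-D3/def2-TZVP are those of the data set of Grambow, Pattanaik and Green: enthalpies in the gas phase, each side as the set optimised it. The set checked that the motion of the imaginary mode fits the bonds that change and reports no path followed down from the saddle point. Bond orders (Wiberg, IAO basis) and IAO charges are ours, at B3LYP-D3(BJ)/def2-SVP on the set's geometries, as is any energy named at that level.

What does the saddle point look like? The calculation gives lengths of 2.11 Å for C7-N2 and 2.03 Å for C7-O9 at the transition state. For reference, it gives a C7-O9 distance of 1.42 Å in the reactant and a C7-N2 distance of 1.45 Å in the product. The motion at the saddle point has a single imaginary frequency of 763i cm-1.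

How strong are the four bonds of the ring there? The calculation gives a bond order of 0.43 for C7-N2 at the transition state and a bond order of 0.40 for C7-O9. The two bonds at C3 show a bond order of 1.34 for O9-C3 and a bond order of 1.50 for C3-N2.

How far has each changing bond come? In shares of the change: C7-N2 has made 43% of its change in bond order, and C7-O9 has made 58% of its change in bond order. On the average of both: the two forming and breaking bonds have made 50% of their change in bond order on average.

Where does the charge sit? On oxygen the calculation gives a charge of -0.34 e on O9 in the reactant and a charge of -0.48 e on O9 at the transition state. On nitrogen it gives a charge of -0.55 e on N2 in the reactant and a charge of -0.52 e on N2 at the transition state. The methyl carbon carries a charge of -0.19 e on C7 in the reactant and a charge of -0.18 e on C7 at the transition state.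

How high is the saddle point? The calculation gives a barrier above the reactant that comes to 56.5 kcal/mol. For the step as a whole it gives a reaction energy that comes to -19.9 kcal/mol. The way back has a reverse barrier above the product that comes to 76.3 kcal/mol.

What became of each item? On the barrier: the blind forecast of 58.0 kcal/mol for the barrier was 1.5 kcal/mol too high, which counts as a hit. On the bond to nitrogen: the blind forecast of 2.05 Å for C7-N2 at the transition state was 0.06 Å too short, which counts as a hit. On the bond to oxygen: the forecast of 1.98 Å for C7-O9 was 0.05 Å too short, which counts as a hit. On the position of the transition state: the blind forecast that the transition state would be central holds: the transition state is central.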